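Start with what the drawing shows. The reactant `[H]/N=[C:7]1\[N:4]=[CH:3]C[C:8]1=C` is a five-membered ring. C7 carries an imino group outside the ring and is bonded to N4 within it. N4 is doubly bonded to C3, which bears one hydrogen. A ring methylene links C3 to C8, and C8 carries a methylene group outside the ring while also being bonded to C7. The product `C=[C:8]1C[CH:3]1[N:4]=[C:7]=N` is a three-membered ring made of C8, the old ring methylene and C3, still with the methylene group on C8. On C3 hangs a chain in which N4, C7 and the outer nitrogen are joined by cumulated double bonds.

To get from one to the other, C8-C3 forms and C7-C8 breaks. On the drawing, C7-N4 rises to a double bond and C3-N4 drops to a single bond. C8 lets go of one end of the three-atom unit C7, N4, C3 and attaches itself to the other end. At the transition state the reacting atoms C8, C7, N4 and C3 form a ring of four atoms.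

What would one expect from the structures alone? The forecaster reasoned that giving up a five-membered ring for a three-membered one should cost energy, so that the saddle point should come late. It expected C7-C8 to stretch ahead of the closure, since that stretching should let C7-N4 gain double-bond character. The forecaster thought that C8 would swing across to C3 only afterward, so that the path would run in two stages through its single transition state. It also expected such a shift of a carbon across three atoms to be costly.

Now to the calculation, with the conventions settled at the outset: the level is B3LYP-D3(BJ)/def2-SVP in the gas phase and the energies are given in electronic energy, unless something else is named; a barrier is counted from the minimum at the reactant end of the path. For the bonds, the bond orders are of Wiberg's kind, in the IAO basis and the charges are IAO charges.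

The thing to watch along the path is the pair of distances from C8, one to C3 and one to C7. Around the middle of the journey, 49% into the stretch of the path in which the bonds change, the electronic energy at B3LYP-D3(BJ)/def2-SVP in the gas phase stands at 85.8 kcal/mol above the minimum at the reactant end of the path; C8-C3 is 1.76 Å long (bond order 0.41), C7-C8 is 1.78 Å long (0.69). Where does the top of the hill lie? In the calculation the transition state comes at 64% of the stretch of the path in which the bonds change. On the position of the saddle point, the blind forecast that the transition state would be late holds: judged by how far the bond changes have come, the transition state is late.

How do the two bonds share the work? C8-C3 reaches half of its change at 55% of the stretch of the path in which the bonds change, and C7-C8 reaches half of its change at 61% of that stretch. The blind forecast that C7-C8 would change before C8-C3 along the path has the numbers leaning against it: they put C8-C3 ahead, though not by enough on every measure for a firm call. As for the shape of the path, the forecast that the path would run in two stages does not hold: along the path the bonds change in one stage.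

Next, look at the product end, where the small ring is there to inspect and C7 has moved off with its nitrogens: 97% into the stretch of the path in which the bonds change, the electronic energy at B3LYP-D3(BJ)/def2-SVP in the gas phase stands at 71.9 kcal/mol above the minimum at the reactant end of the path; C8-C3 is 1.54 Å long (bond order 0.91), C7-C8 is 2.18 Å long (0.08).

What remains is the height of the hill. The path itself has a barrier in electronic energy above the minimum at the reactant end of the path at B3LYP-D3(BJ)/def2-SVP in the gas phase that comes to 92.6 kcal/mol. An energy taken on the same geometries with the second method yields a barrier in electronic energy above the minimum at the reactant end of the path at ωB97M-V/def2-TZVP//B3LYP-D3(BJ)/def2-SVP in the gas phase that comes to 92.8 kcal/mol. Regarding the height, the blind forecast of 52.0 kcal/mol for the barrier in electronic energy above the minimum at the reactant end of the path at B3LYP-D3(BJ)/def2-SVP in the gas phase was 40.6 kcal/mol too low.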